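The first thought of a forecaster with only the two structures in hand would be for the peroxy group and the carbon-carbon double bond. The step as drawn is `C[C:4](C)=[CH2:2].O=[N+]([O-])c1ccc([C:3](=[O:7])[O:6][OH:8])cc1>>C[C:4]1(C)[CH2:2][O:8]1.O=[N+]([O-])c1ccc([C:3]([OH:7])=[O:6])cc1`. As drawn, from left to right, this step is an epoxidation of an alkene by a peracid (the Prilezhaev reaction). Partner A is `[CH2:2]=[C:4](C)C`, which bears C2 and C4, and partner B is `[O:7]=[C:3]([O:6][OH:8])c1ccc([N+](=O)[O-])cc1`, which bears C3, O6, O7, O8 and H8. C2 is the methylene end of the double bond, and C4 bears the two methyl groups. O8 is the terminal peroxy oxygen, bonded to O6 and to H8, while O6 is joined to the carbonyl carbon C3, which bears O7 as its double-bonded oxygen. A nitro group stands para to this carbonyl on the ring. In the same step, C2-O8, C4-O8 and H8-O7 form, and O8-O6 and O8-H8 break.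

The forecaster argued that the two methyl groups on C4 would raise the energy of the carbon-carbon pi bond and make it a good nucleophile toward the oxygen. The para nitro group was thought to weaken the peroxide bond through the ring and the carbonyl. The forecaster expected these two effects to act in the same direction and to ease the climb from the complex. The peroxide bond O8-O6 should stretch past its resting length at the saddle point and should stay unbroken. The forecaster pictured H8 still mostly bonded to O8 and only beginning its move to O7. The bond O8-H8 would then lengthen slightly. With the carbon-oxygen bonds to C2 and C4 still long and the proton little moved, the transition state should sit early on the path.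

Energies now enter, and what follows is electronic energy at ωB97M-V/def2-TZVP on geometries from B3LYP-D3(BJ)/def2-SVP in the gas phase, with each barrier counted from the complex of the two partners, wherever nothing else is named. For the whole step the calculation has a -58.4 kcal/mol reaction energy in electronic energy between the minima at the two ends of the path at ωB97M-V/def2-TZVP//B3LYP-D3(BJ)/def2-SVP in the gas phase. The path has a single stage, and its saddle point has a single imaginary frequency of 410i cm-1. A first figure for the climb is a barrier that comes to 7.9 kcal/mol in electronic energy above the separated molecules at B3LYP-D3(BJ)/def2-SVP in the gas phase. The second figure is a barrier that comes to 23.3 kcal/mol in electronic energy above the complex of the two partners at ωB97M-V/def2-TZVP//B3LYP-D3(BJ)/def2-SVP in the gas phase. The blind forecast of 11.0 kcal/mol for the barrier in electronic energy above the complex of the two partners at ωB97M-V/def2-TZVP//B3LYP-D3(BJ)/def2-SVP in the gas phase lies 12.3 kcal/mol under the calculated value.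

The geometry begins with the peroxide link, where the calculation has O8-O6 measuring 1.42 Å at the reactant end of the path and O8-O6 measuring 1.80 Å at the transition state. The forecast of 1.88 Å for O8-O6 is 0.08 Å longer than the calculated value and counts as a hit. For the bond from the peroxy oxygen to its proton, the optimised structures give O8-H8 measuring 0.99 Å at the reactant end of the path and O8-H8 measuring 1.00 Å at the transition state. The forecast of 1.15 Å for O8-H8 is 0.15 Å longer than the calculated value. The receiving side of the proton shows H8-O7 measuring 1.67 Å and H8-O7 measuring 1.00 Å at the product end of the path. At the alkene, C2-O8 at the transition state, 2.09 Å, is shorter than C4-O8, 2.18 Å. Those two bonds end up as C2-O8 measuring 1.43 Å at the product end of the path and C4-O8 measuring 1.45 Å.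

The cost of bending each partner into that geometry is the next question. The electronic distortion energy of partner A at B3LYP-D3(BJ)/def2-SVP in the gas phase, 1.1 kcal/mol, is smaller than that of partner B, 24.4 kcal/mol. Set against it stands an electronic interaction energy of -17.5 kcal/mol between the two distorted partners at the transition state at B3LYP-D3(BJ)/def2-SVP in the gas phase. In the frontier orbitals, the gap from the HOMO of partner A to the LUMO of partner B at B3LYP-D3(BJ)/def2-SVP, 3.4 eV, is smaller than the gap from the HOMO of partner B to the LUMO of partner A at B3LYP-D3(BJ)/def2-SVP, 8.6 eV.

Charge and bond order come next, and by bond order is meant the Wiberg bond order in the IAO basis, by charge the IAO charge, at B3LYP-D3(BJ)/def2-SVP. Between the partners, partner A has given up 0.34 e of charge at the transition state, and partner B has taken up 0.34 e of charge at the transition state.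

How far each changing bond has come is the remaining question. At the alkene carbons, C2-O8 has covered 33% of the way to its product bond order at the transition state, and C4-O8 has covered 25% of the way to its product bond order. On the peroxide side, O8-O6 has covered 44% of the way to its product bond order. For the proton, H8-O7 has covered 13% of the way to its product bond order, and O8-H8 has covered 7% of the way to its product bond order. In the motion of that proton, along the path H8-O7 and O8-H8 change together. Along the path O8-O6 changes before O8-H8. Over all five bonds, the several forming and breaking bonds have made 24% of their change in bond order on average at the transition state. The blind forecast that the transition state would be early holds: the transition state is early.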